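Start with the bonds that form and break, and keep the whole step in front of you as you read them: `C[C:3](c1c(C(F)(F)F)[n+]([O-])c2cc(F)c(F)cc2[n+]1[O-])=[O:5].[RuH2:6]<-1<-2(<-[P](C(C)C)(CC[NH:1]1CC[P]2(C(C)C)C(C)C)C(C)C)<-[C-]#[O+]>>C[C@H:3](c1c(C(F)(F)F)[n+]([O-])c2cc(F)c(F)cc2[n+]1[O-])[O-:5].[RuH+:6]<-1<-2(<-[P](CC[NH:1]2CC[P]1(C(C)C)C(C)C)(C(C)C)C(C)C)<-[C-]#[O+]`. In the drawing C3-H6 forms while Ru6-H6 breaks. What kind of step is that? The step is the shift of a hydride from a pincer complex of ruthenium to a carbonyl group, as far as the ion pair. What sits on the metal? At the start Ru6 bears carbon monoxide and an amine pincer with two diisopropylphosphino arms. A neural network potential named OrbMol v2 supplied both geometries and energies.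

Now read the drawing for yourself. How do you take the bonds that run to Ru6? An arrow in the drawing is a bond whose two electrons come from the ligand. Besides the pincer and the carbon monoxide, Ru6 holds H6 and a second hydrogen, and N1, the amine nitrogen of the pincer, is bonded to Ru6 and carries H1. On the other partner, C3 is the carbon of a ketone, double-bonded to O5. It bears a methyl group and a quinoxaline ring, which has a trifluoromethyl group, two nitrogen oxides and two fluorine atoms on its benzene ring. You see, then, that H6 moves from Ru6 to C3, while O5 takes on a negative charge at the drawn end.

Some things stay open in the drawing, and you can put each as a question. Do the two partners begin apart? The two molecules lie together as a single complex at the start. Where does the step stop? The step ends at an ion pair, in which O5 is held by H1 on N1. Does H6 part from the metal entirely? The drawing leaves it out, but at the end H6 is still held by Ru6 as well.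

Now take the shape at the transition state. How far has H6 travelled? C3-H6 is 1.72 Å at the saddle, and Ru6-H6 is 1.75 Å in the transition state. What about H1 on N1? O5···H1 is 1.95 Å in the transition state, and at the saddle point N1-H1 reads 1.03 Å. And the carbonyl and the pincer nitrogen? At the transition state O5-C3 is 1.24 Å, and at the transition state Ru6-N1 measures 2.18 Å. How do the atoms line up along the moving hydrogen and H1? At the saddle point the angle Ru6-H6-C3 comes to 144°, and at the saddle point the angle N1-H1-O5 comes to 156°. No bond lengths are given for the start and the end, as too few were checked.

What about the energies? OrbMol v2 aims to copy ωB97M-V/def2-TZVPD; a small network trained at this level on similar steps corrected the electronic energies. The electronic energies hold no zero-point energy, while a hydrogen moves in this step. Counting starts at the starting minimum, in gas-phase electronic energy. The path passes through a saddle point 11.7 kcal/mol above the start. Just one starting conformer and arrangement of the partners was followed. And the end of the step? The end lies at 0.9 kcal/mol against the start, which counts as level.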